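The forecaster's first look went to the tert-butyl carbamate in this step: `n1c2n(nc1)c(N([C@@H](C1(C)N=N1)C)[C:3](=[O:8])[O:1][C:2]([CH3:4])(C)C)c(-c1c(cc(F)cc1F)F)c(n2)Cl>>Clc1nc2ncnn2c(c1-c1c(F)cc(F)cc1F)N([C@H](C)C1(C)N=N1)[C:3](=[O:1])[OH:8].C[C:2](=[CH2:4])C`. Read left to right, the step is a loss of isobutene from a tert-butyl carbamate.

In the reactant C3 carries O8 by a double bond and O1 by a single bond. O1 is joined to C2, the central carbon of the tert-butyl group, and C4 is one of the methyl carbons on C2, bearing H4. As drawn, O8-H4 forms, O1-C2 breaks and C4-H4 breaks. C3-O8 becomes a single bond, while C3-O1 and C2-C4 each rise to a double bond. The fused ring system, the chlorine and the trifluorophenyl group are drawn the same on both sides.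

The forecaster pictured the carbonyl oxygen O8 pulling H4 off C4 in a cyclic elimination. The forecaster expected O1-C2 to stretch first, with C2 taking on cationic character from its three alkyl groups. The forecaster pictured a tight ion pair at the saddle point, with a carbamate-like anion beside a cation-like tert-butyl fragment. The forecaster judged that the effects of the electron-poor ring on nitrogen would roughly cancel. The forecaster reasoned that the gas phase would give no help to separated charge. From these points the forecaster inferred a figure for the barrier.

The forecaster expected a strongly basic incipient carbamate oxygen and an acidic methyl group to place H4 near the midpoint. The forecaster assumed an advanced proton transfer at the transition state. The forecaster reasoned that the two partial bonds to H4 would be about equal in length, and that C4-H4 would be slightly the longer.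

Now for the numbers. Behind both energies and geometries stands a neural network potential named OrbMol v2. The potential was trained to match ωB97M-V in def2-TZVPD. A small network taught on related steps at the potential's target DFT level corrected each electronic energy. Here, numbers mean gas-phase electronic energy, counted from the minimum on the reactant side. The step has an 11.4 kcal/mol reaction energy from the first minimum to the last, the products staying together as one complex. The climb comes out as a barrier of 39.7 kcal/mol. The blind guess of 36.0 kcal/mol for the barrier came out 3.7 kcal/mol too low. The path began from one initial conformer.

The next question is the bond that breaks at C2. The reactant has O1-C2 at 1.47 Å in the path's first minimum, against O1-C2 at 2.24 Å in the transition structure. For the bonds among the heavy atoms, GFN2-xTB provided the Wiberg bond orders. The optimised saddle point carries an O1-C2 bond order of 0.16 in the transition structure, a C3-O1 bond order of 1.47 and a C3-O8 bond order of 1.37. The bond between C2 and the methyl carbon stands beside these with a C2-C4 bond order of 1.36.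

That leaves the moving hydrogen. On the carbon side, the reactant has C4-H4 at 1.09 Å at the path's reactant end, against C4-H4 at 1.24 Å in the transition state. The forecast of 1.32 Å for C4-H4 lay 0.08 Å too long. The same bond carries a C4-H4 bond order of 0.56.

On the oxygen side, the product has O8-H4 measuring 0.98 Å at the product end. Set against that stands an O8-H4 bond order of 0.25 in the transition state, with O8-H4 measuring 1.44 Å in the transition state. The guess of 1.30 Å for O8-H4 was 0.14 Å too short. The electronic energies include no zero-point energy, while a hydrogen moves in this step.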